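Look at what sits on the reacting atoms in `C[C:6](=O)[O:1]/[CH:4]=[CH:3]\[C:7](c1cc(F)cc(F)c1)=[O:8]>>C[C:6](=O)[O:8]/[C:7](c1cc(F)cc(F)c1)=[CH:3]\[CH:4]=[O:1]`. C4 is an alkene carbon that carries one hydrogen and the acetate oxygen O1. C6 is the carbonyl carbon of that acetate, with a methyl group and a carbonyl oxygen of its own, and that oxygen keeps its double bond on both sides of the arrow. Next door to C4 stands C3, the other alkene carbon, also with one hydrogen, and C3 is joined to C7. C7 is a ketone carbon: it holds the carbonyl oxygen O8 and a phenyl ring with two fluorine atoms, each meta to C7. As drawn, O1 and C7 stand on the same side of the C3-C4 double bond. The acetate and the ketone oxygen therefore sit at the two ends of the chain O1, C4, C3, C7, O8.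

Now read the right-hand side of the arrow. The acetyl group, C6 with its methyl and its carbonyl oxygen, stands on O8, and O1 is an aldehyde oxygen on C4. The acetyl carbon has changed partners: O8-C6 forms and O1-C6 breaks. The chain between them reshuffles its bonds as well. C4-O1 rises to a double bond and C3-C4 drops to a single bond, which turns the old alkene end into an aldehyde. C7-C3 rises to a double bond and O8-C7 drops to a single bond, which turns the ketone into a new alkene carrying the acetate. The fluorinated ring stays on C7, and C3 and C4 keep their hydrogens. As drawn, O8 and C4 stand on the same side of the new double bond. No atom enters or leaves, so reactant and product are isomers.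

How high is the pass between these two isomers?

No structure was relaxed in a solvent: each number there rests on single points at the gas-phase geometries and is set against the gas phase; energies are electronic, at B3LYP-D3(BJ)/def2-SVP, the barrier counted from the minimum at the reactant end of the path; 0.5 kcal/mol or less counts as about the same. The calculation finds a barrier of 12.3 kcal/mol in the gas phase. With the conductor-like model, acetonitrile raises the barrier by 0.5 kcal/mol; toluene raises it by 0.3 kcal/mol: both count as about the same as in the gas phase. With SMD, acetonitrile raises the barrier by 0.2 kcal/mol; toluene lowers it by 0.1 kcal/mol: both count as about the same as in the gas phase. The conductor-like model and SMD lie within 0.5 kcal/mol of each other in the barrier, for each solvent. By charge is meant the IAO charge. The labelled atoms are C3, C4, C6, C7, O1 and O8 as drawn: O8-C6 forms, O1-C6 breaks, C7-C3 and C4-O1 rise to double bonds, and O8-C7 and C3-C4 drop to single bonds. The labelled atoms bear 0.14 e more charge, whatever its sign, at the transition state than at the reactant end of the path. Take 100 steps computed alike whose labelled atoms bear over 0.10 e more charge, signs aside, at the transition state: acetonitrile in the conductor-like model lowers the barrier in 62 of them, leaves it about the same in 21 and raises it in 17; this step is among the 21 with about the same barrier; in SMD acetonitrile leaves this step's barrier about the same.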